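Two bonds have to be made in `CC(C)/[CH:1]=[S+:4]/[O-:7].Brc1ccc([C:5]#[CH:9])cc1>>CC(C)[C@H:1]1[S:4][O:7][C:5](c2ccc(Br)cc2)=[CH:9]1`: C1-C9 and O7-C5. Alongside them, C1-S4 drops to a single bond and C9-C5 drops to a double bond, while S4-O7 is drawn as a single bond on both sides of the arrow. Every link between atoms in the two reactants is still present in the product, so the drawing shows no connection lost outright. The first reactant, `CC(C)/[CH:1]=[S+:4]/[O-:7]`, is a sulfine: C1 carries one hydrogen and an isopropyl group and is double-bonded to S4, and S4, with a formal positive charge, carries O7, with a formal negative charge. The second reactant, `[CH:9]#[C:5]c1ccc(Br)cc1`, is a terminal alkyne: C9 carries a hydrogen and C5 carries a para-bromophenyl group. The product, `CC(C)[C@@H]1C=C(c2ccc(Br)cc2)OS1`, is a neutral five-membered ring in which sulfur and oxygen are bonded to each other.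

The step drawn here, read from left to right, is a 1,3-dipolar cycloaddition of a sulfine (a thiocarbonyl oxide) to an alkyne.

Read around the product ring, the atoms run C1, S4, O7, C5, C9 and back to C1. The sulfine supplies three of these ring atoms, and the alkyne supplies the other two. The two ends of the sulfine unit are the atoms that take up new partners: C1 bonds to the hydrogen-bearing alkyne carbon C9, and O7 bonds to the aryl-bearing alkyne carbon C5. S4 gains no new partner; it stands in the product between C1 and O7. The drawn orientation therefore places the aryl group on the ring carbon bonded to oxygen, and the isopropyl group on the ring carbon bonded to sulfur.

In the product, C1 has four different neighbours: its hydrogen, the isopropyl group, S4 and C9. It is a stereocentre, drawn in one configuration. C9 keeps its hydrogen, and C5 keeps its aryl group, now with O7 as a further neighbour. The drawings fix which atoms meet, and they leave open how much of each new bond exists along the path. At the saddle point of this step, the reacting atoms C1, S4, O7, C5 and C9 form a ring of five atoms.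

A bond's progress is the share made of its change in Wiberg bond order from end to end of the path; the energies, electronic, in the gas phase, at B3LYP-D3(BJ)/def2-SVP, count from the complex of the two partners. The barrier comes to 18.3 kcal/mol, the reaction energy to -58.6 kcal/mol. The saddle point has C1-C9 at 2.07 Å (bond order 0.41) and O7-C5 at 2.53 Å (bond order 0.17). There the two forming bonds have come 28% of their way on the mean; in its class, 405 steps computed alike, the median is 30% and eight of ten lie between 28% and 31%: this step lies at the lower edge of that span, within a point of its end. Cut in two at their median reaction energy, -57.5 kcal/mol, these steps stand so: the more downhill half has its saddle points at a median of 29%, the other half at 30%: within a point of each other: in this class the two halves do not part; this step is of the more downhill half. Taken class by class, 87 classes computed alike: the classes' saddle points lie at a median of 27% in the third with the most downhill median reaction energies (-107.9 kcal/mol to -31.5 kcal/mol), 39% in the middle third, 51% in the third at the uphill end (-9.5 kcal/mol to +39.7 kcal/mol); this step's class, at -57.5 kcal/mol, belongs to the first third; for related steps textbooks know this direction, the more downhill the earlier the saddle point, as the Hammond postulate. A next step of this step's class has 2 points to allow for around the class's median: eight of ten or more of its steps keep within that. A basis as small as def2-SVP describes oxidised sulfur poorly. With the geometries unchanged, a better level, ωB97M-V/def2-TZVP, gives this step a barrier of 26.3 kcal/mol and a reaction energy of -48.8 kcal/mol. At ωB97M-V/def2-TZVP the median reaction energy for this step's class would be about -50 kcal/mol in place of -57.5 kcal/mol.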